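What happens, bond by bond, when formic acid adds to this carbodiimide?

Let us begin with what sits on the reacting atoms in the drawing: `C1COC([N:1]=[C:2]=[N:3]C2OCCO2)O1.[O:8]=[CH:6][OH:7]>>C1COC([NH:1]/[C:2](=[N:3]/C2OCCO2)[O:8][CH:6]=[O:7])O1`.

The step drawn here, read from left to right, is an addition of a carboxylic acid to a carbodiimide over a ring of six, giving the O-acylisourea.

Take the carbodiimide. C2 carries nothing but N1 and N3, with a double bond to each, and it bears no hydrogen. Each of these two nitrogens bears one substituent, a ring of five atoms made of three carbons and two oxygens, joined to the nitrogen through the ring carbon that lies between the two oxygens. The two substituents are the same group.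

Now the acid. C6 carries one hydrogen of its own, a double bond to O8 and a single bond to O7, and O7 holds H7.

Two bonds form and one breaks. O8 attaches to C2, and C2-O8 is a new bond. H7 passes from O7 to N1: O7-H7 breaks and N1-H7 forms. N1-C2 drops to a single bond, and N1 then carries the former H7, C2 and its ring carbon. In the acid part, O8-C6 drops to a single bond and C6-O7 rises to a double bond. In the product, O8 stands between C2 and C6, and C6 with O7 and its own hydrogen makes up a formyl group on that oxygen.

Barriers are heights above the separated molecules; the barriers told here are electronic energies, all at B3LYP-D3(BJ)/def2-SVP; the structures are the gas-phase ones throughout, and a solvent model is laid on them in single-point calculations.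

The barrier of this step is 6.2 kcal/mol in a conductor-like polarizable continuum model of acetonitrile, 6.0 kcal/mol in the SMD (solvation model based on density) continuum model of acetonitrile; the shift with the change of model is -0.2 kcal/mol.

In the class as counted, 69 steps, the same change of model shifts the barrier by +0.8 kcal/mol in the median, and by +0.5 kcal/mol to +1.2 kcal/mol in eight of ten; this step belongs to those counted and lies below that span.

For a further step that belongs to this class, the barrier in the SMD model of acetonitrile is estimated as the one in the conductor-like model of acetonitrile plus 0.8 kcal/mol, plus or minus 0.4 kcal/mol, the farthest that the span runs from its median; the margin takes up the spread of the shift: how near a continuum model comes to a real solvent is another matter.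

For the step at hand, 6.2 kcal/mol plus 0.8 kcal/mol gives 7.0 kcal/mol, while the SMD model of acetonitrile gives 6.0 kcal/mol; the gap, 1.0 kcal/mol, lies outside the margin; with nothing added the gap would be 0.2 kcal/mol: on this step the rule does worse than leaving the barrier as it is. For steps of this kind the more reliable ωB97M-V/def2-TZVP puts the gas-phase barrier about 6 kcal/mol higher than B3LYP-D3(BJ)/def2-SVP does.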